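`CC(=O)O[C@H:6]1[CH2:5][CH:3]=[N:8]1`

The bonds to sort out are C5-C6, C5-C3, C3-N8 and N8-C6, all in `CC(=O)O[C@H:6]1[CH2:5][CH:3]=[N:8]1>>CC(=O)O/[CH:6]=[N:8]/[CH:3]=[CH2:5]`. On the left stands a four-membered ring of C6, C5, C3 and N8, closed by the single bond from N8 back to C6. C6 carries the acetoxy group and one hydrogen, and it is drawn as a stereocentre. C5 is a plain methylene. C3 bears one hydrogen and a double bond to N8. On the right there is no ring at all, just an open chain of the same four atoms, with the acetoxy group still on C6.

Now the bookkeeping. C5-C6 breaks, and that is the one bond that goes outright. No bond forms between atoms that were apart: the other three bonds join neighbours on both sides of the arrow. C5-C3 rises to a double bond. N8-C6 rises to a double bond. C3-N8 drops to a single bond. With curly arrows, the electron pair of C5-C6 moves into C5-C3, and the second pair, from the double bond C3-N8, moves into N8-C6. That makes two pairs shifting around the ring. The chain then reads, from the methylene end: C5 double to C3, C3 single to N8, N8 double to C6, so its two double bonds alternate with one single bond. The carbonyl of the acetoxy group and the oxygen link to C6 stay as they are on both sides. C6 is a stereocentre only in the ring; in the chain it is a doubly bonded carbon with its hydrogen and the acetoxy group, so the handedness drawn on the left is gone.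

No structure was relaxed in a solvent: each number there rests on single points at the gas-phase geometries and is set against the gas phase; energies are electronic, at B3LYP-D3(BJ)/def2-SVP, the barrier counted from the minimum at the reactant end of the path; 0.5 kcal/mol or less counts as about the same. In the calculation, the ring opening has a barrier of 26.2 kcal/mol in the gas phase. For acetonitrile, the conductor-like model raises the barrier by 0.7 kcal/mol; SMD raises it by 1.6 kcal/mol. For toluene, the conductor-like model raises the barrier by 0.3 kcal/mol; SMD raises it by 1.1 kcal/mol: the first counts as about the same as in the gas phase. Acetonitrile and toluene leave the barrier about where the other does, 0.4 kcal/mol apart, both in the conductor-like model. The charges are IAO charges. The labelled atoms are C3, C5, C6 and N8, the ring atoms of the reactant as drawn; at them C5-C6 breaks, C5-C3 rises to a double bond, N8-C6 rises to a double bond and C3-N8 drops to a single bond. The labelled atoms bear about as much charge, whatever its sign, at the transition state as at the reactant end of the path. Of every 100 steps computed alike whose labelled atoms bear about as much charge, signs aside, at the transition state, acetonitrile in the conductor-like model lowers the barrier in 51, leaves it about the same in 33 and raises it in 16: this step is one of the 16 with the higher barrier; in SMD acetonitrile raises this step's barrier.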